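What happens in the step `C[CH2:5]C.N/[CH:4]=[N:6]\O>>C[CH:5](C)[CH:4](N)[NH:6]O`, how high is its barrier, and what does its transition state look like?

On seeing these structures, the forecaster thought of a concerted four-center addition of a carbon-hydrogen bond across a carbon-nitrogen double bond. Partner A is `C[CH2:5]C`, which bears C5 and H5, and partner B is `N/[CH:4]=[N:6]\O`, which bears C4 and N6. Partner A is a chain of three carbons with C5 in the middle, and H5 is one of the hydrogens on C5. In partner B, C4 bears the amino group, N6 bears the hydroxyl group, and the two atoms are joined by a double bond. The drawn structures fix what must change: C5-C4 forms, H5-N6 forms, C5-H5 breaks, and C4-N6 drops to a single bond.

The forecaster pictured a tight four-membered arrangement in which the hydrogen must migrate across the forming carbon-carbon bond. It judged such additions of an unactivated alkane to be among the hardest thermal steps imaginable. It reasoned that neither a radical chain nor a catalyst would be available here. The forecaster thought the substituents should help a little. It reasoned that the amino group on C4 and the hydroxyl group on N6 would polarize the double bond. It also argued that the secondary carbon C5 would be a slightly better hydride-like donor than a primary carbon. The forecaster concluded that a hydrogen with hydridic character would be poorly matched to a nitrogen bearing an electron-withdrawing hydroxyl group. It expected only limited relief from the barriers of alkane additions.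

For the position of the transition state, the forecaster reasoned that the step would trade a strong carbon-hydrogen bond and the pi component of the double bond for a carbon-carbon single bond and a nitrogen-hydrogen bond. It expected that trade to be nearly neutral in energy. With that balance the transition state should sit in a central position with both new bonds partly formed. The forecaster pictured C5-C4 as beyond a single bond yet clearly interacting. It expected H5 to stand part of the way across toward N6.

For the calculation, unless something else is named, an energy here is an electronic energy at ωB97M-V/def2-TZVP on geometries from B3LYP-D3(BJ)/def2-SVP in the gas phase, and a barrier is counted from the complex of the two partners. The path has a single stage. Its saddle point has a single imaginary frequency of 2337i cm-1.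

How high is the barrier? One figure is a barrier in electronic energy above the separated molecules at B3LYP-D3(BJ)/def2-SVP in the gas phase that comes to 83.9 kcal/mol. The reference figure is a barrier in electronic energy above the complex of the two partners at ωB97M-V/def2-TZVP//B3LYP-D3(BJ)/def2-SVP in the gas phase that comes to 91.9 kcal/mol. The blind forecast of 58.0 kcal/mol for the barrier in electronic energy above the complex of the two partners at ωB97M-V/def2-TZVP//B3LYP-D3(BJ)/def2-SVP in the gas phase lies 33.9 kcal/mol under the calculated value.

What does it cost to distort the partners into the shape of the saddle point? The electronic distortion energy of partner B at B3LYP-D3(BJ)/def2-SVP in the gas phase, 10.2 kcal/mol, is smaller than that of partner A, 51.6 kcal/mol. Next comes an electronic interaction energy of 22.2 kcal/mol between the two distorted partners at the transition state at B3LYP-D3(BJ)/def2-SVP in the gas phase. Between the frontier orbitals of the partners, the gap from the HOMO of partner A to the LUMO of partner B at B3LYP-D3(BJ)/def2-SVP, 9.9 eV, is larger than the gap from the HOMO of partner B to the LUMO of partner A at B3LYP-D3(BJ)/def2-SVP, 7.3 eV.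

Where do the reacting atoms stand at the saddle point? For the carbon-carbon link, the product has C5-C4 at 1.56 Å at the product end of the path, and the saddle point has C5-C4 at 2.40 Å at the transition state. The forecast of 2.15 Å for C5-C4 is 0.25 Å shorter than the calculated value. For the link from the migrating hydrogen to nitrogen, the product has H5-N6 at 1.02 Å at the product end of the path, and the saddle point has H5-N6 at 1.23 Å at the transition state. The forecast of 1.35 Å for H5-N6 is 0.12 Å longer than the calculated value. The bond that breaks starts from C5-H5 at 1.10 Å at the reactant end of the path and stands at C5-H5 at 1.63 Å at the transition state. Turning to the vibration at the saddle point, of the stretching of the three forming and breaking bonds in the imaginary mode, C5-H5 makes up 58%; of the stretching of the three forming and breaking bonds in the imaginary mode, H5-N6 makes up 42%; of the stretching of the three forming and breaking bonds in the imaginary mode, C5-C4 makes up 0%.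

How far have the bonds come? The bond orders are of Wiberg's kind, in the IAO basis, at B3LYP-D3(BJ)/def2-SVP. The saddle point carries a C5-C4 bond order of 0.22 at the transition state, an H5-N6 bond order of 0.47 and a C5-H5 bond order of 0.25. The link between C4 and N6 shows a C4-N6 bond order of 1.17. C5-C4 stands at 23% of its change in bond order; H5-N6 stands at 52% of its change in bond order; C5-H5 stands at 74% of its change in bond order. H5-N6 is further along than C5-C4 at the transition state, and at the transition state, C5-C4 is less advanced than C5-H5. On average the three forming and breaking bonds stand at 50% of their change in bond order at the transition state. The calculation assigns a synchronicity of 0.73 at the transition state. The blind forecast that the transition state would be central holds: the transition state is central.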